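Take the step as drawn, `C[C:9]#[N+:6][CH2-:4].C[C:2]#[C:8]C1CCC1>>C[C:9]1=[N:6][CH2:4][C:8](C2CCC2)=[C:2]1C`. A methyl group sits on C9, and N6 next to it carries the formal positive charge; C4 on the other side of N6 is a methylene end with the formal negative charge. On the alkyne, C2 bears a methyl group and C8 a cyclobutyl group. As drawn, C2-C8 and N6-C9 are triple on the left and double on the right, and C9-C2 and C4-C8 are the two new bonds. The product keeps both methyl groups and the cyclobutyl group, now attached to a five-membered ring.

As drawn, from left to right, this step is a 1,3-dipolar cycloaddition of a nitrile ylide to an alkyne.

How high is the saddle point of this step? What number stands for that height when the kind of energy changes, when the level of theory changes, and when the medium changes?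

Read every energy as electronic energy at ωB97M-V/def2-TZVP on geometries from B3LYP-D3(BJ)/def2-SVP in the gas phase unless the sentence names something else, and every barrier as measured from the separated molecules. The calculation gives the step a barrier above the separated molecules, in electronic energy at ωB97M-V/def2-TZVP//B3LYP-D3(BJ)/def2-SVP in the gas phase that comes to 10.7 kcal/mol. Next comes a barrier above the separated molecules, in electronic energy with zero-point energy at ωB97M-V/def2-TZVP//B3LYP-D3(BJ)/def2-SVP in the gas phase that comes to 11.5 kcal/mol. The same saddle point shows a barrier above the separated molecules, in enthalpy at ωB97M-V/def2-TZVP//B3LYP-D3(BJ)/def2-SVP in the gas phase that comes to 11.2 kcal/mol. The computed step then carries a barrier above the separated molecules, in free energy (harmonic, 1 atm) at ωB97M-V/def2-TZVP//B3LYP-D3(BJ)/def2-SVP in the gas phase that comes to 24.0 kcal/mol. A different treatment of the low modes brings a barrier above the separated molecules, in free energy (low modes after Grimme, 1 atm) at ωB97M-V/def2-TZVP//B3LYP-D3(BJ)/def2-SVP in the gas phase that comes to 24.4 kcal/mol.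

One choice remains within this kind of energy. The standard state of a free energy for a dissolved species is the reference concentration at which that species is counted. With the harmonic treatment, the step now has a barrier above the separated molecules, in free energy (harmonic, 1 M) at ωB97M-V/def2-TZVP//B3LYP-D3(BJ)/def2-SVP in the gas phase that comes to 22.2 kcal/mol. With the low modes treated as in the previous case, the entry is a barrier above the separated molecules, in free energy (low modes after Grimme, 1 M) at ωB97M-V/def2-TZVP//B3LYP-D3(BJ)/def2-SVP in the gas phase that comes to 22.5 kcal/mol.

What happens when the geometries stay in place and only the electronic method and basis set are exchanged? Keeping the structures of the saddle point and of the minima on both sides as B3LYP-D3(BJ)/def2-SVP gave them, the barrier in electronic energy above the separated molecules in the gas phase is 8.2 kcal/mol at B3LYP-D3(BJ)/def2-SVP, 10.2 kcal/mol at M06-2X/6-311+G(d,p), 8.6 kcal/mol at M06-2X/6-31G(d), 11.3 kcal/mol at M06-2X/def2-TZVP and 10.7 kcal/mol at ωB97M-V/def2-TZVP. Set against the level that supplied the geometries, from B3LYP-D3(BJ)/def2-SVP to M06-2X/6-31G(d)//B3LYP-D3(BJ)/def2-SVP the barrier, counted from the separated molecules, moves by 0.4 kcal/mol, which counts as about the same; both barriers are in electronic energy in the gas phase. For the second comparison, from B3LYP-D3(BJ)/def2-SVP to M06-2X/6-311+G(d,p)//B3LYP-D3(BJ)/def2-SVP the barrier, counted from the separated molecules, rises by 2.0 kcal/mol; both barriers are in electronic energy in the gas phase. For the third, from B3LYP-D3(BJ)/def2-SVP to M06-2X/def2-TZVP//B3LYP-D3(BJ)/def2-SVP the barrier, counted from the separated molecules, rises by 3.1 kcal/mol; both barriers are in electronic energy in the gas phase.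

Last comes the surrounding medium, treated as a continuum, for two solvents with two continuum models each. Going from the gas phase to a conductor-like polarizable continuum model of acetonitrile at B3LYP-D3(BJ)/def2-SVP, in electronic energy, raises the barrier, counted from the separated molecules, by 1.7 kcal/mol. With the second model of that solvent, going from the gas phase to the SMD (solvation model based on density) continuum model of acetonitrile at B3LYP-D3(BJ)/def2-SVP, in electronic energy, raises the barrier, counted from the separated molecules, by 2.2 kcal/mol. For the other solvent, going from the gas phase to a conductor-like polarizable continuum model of toluene at B3LYP-D3(BJ)/def2-SVP, in electronic energy, moves the barrier, counted from the separated molecules, by 1.0 kcal/mol, which counts as about the same. With its second model, going from the gas phase to the SMD (solvation model based on density) continuum model of toluene at B3LYP-D3(BJ)/def2-SVP, in electronic energy, raises the barrier, counted from the separated molecules, by 1.9 kcal/mol.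

Where does the step lead, once the ring has closed? The path shows a -84.2 kcal/mol reaction energy between the minima at the two ends of the path, in electronic energy at B3LYP-D3(BJ)/def2-SVP in the gas phase. The step has a -89.9 kcal/mol reaction energy between the minima at the two ends of the path, in electronic energy at ωB97M-V/def2-TZVP//B3LYP-D3(BJ)/def2-SVP in the gas phase.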